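Student: How does this step between `C=C(C)C=O` and `CC(N)=O` run, and how high is its barrier?

Tutor: Let us begin with the drawn structures. In the labelled enal `C=[C:1](C)[CH:6]=O`, C1 is an alkene carbon. It carries a methyl group, a double bond to a methylene end, and the formyl carbon C6. In the labelled amide `C[C:9](N)=[O:4]`, C9 carries a methyl group, an amino group and the oxygen O4. The product `C=[C:1](C)[C@:9](C)(N)[O:4][CH:6]=O` has C1 attached to C9, and the formyl group now sits on O4. Reading one side against the other, C9-C1 forms and O4-C6 forms, while C1-C6 breaks. The bond C9-O4 drops to a single bond. The four reacting atoms make a ring of four atoms at the transition state.

What would one expect from the structures alone? The forecaster reasoned that a strong carbon-carbon bond with nothing to activate it has to be cleaved. It reasoned further that the amide carbon should be a poor electrophile, since the nitrogen lone pair was thought to donate into the carbonyl group. Both points led the forecaster to expect a barrier well beyond that of an ordinary addition. On the sequence, the forecaster pictured C1 as the nucleophilic end and mistook C9 for the only electrophilic site (the enal's formyl carbon C6 and methylene end are electrophilic too), so on that picture the contact between C1 and C9 should develop before the old bond at C1 gives way. The formyl group would then shift onto the oxygen, so the forecaster expected a path in two stages over a single saddle. With so much to reorganise, the saddle point was expected to lie late.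

Now to the calculation, with two conventions stated beforehand. On the energies, energies are given in electronic energy at B3LYP-D3(BJ)/def2-SVP in the gas phase, unless something else is named, and a barrier is counted from the complex of the two partners. On the bonding, by bond order is meant the Wiberg bond order in the IAO basis, by charge the IAO charge.

Follow the path from the reactant end and stop in the middle of it, watching all three forming or breaking bonds of the ring at once: at 50% of the stretch of the path in which the bonds change the electronic energy at B3LYP-D3(BJ)/def2-SVP in the gas phase is 67.8 kcal/mol above the complex of the two partners, with C9-C1 at 2.11 Å (bond order 0.30), O4-C6 at 1.53 Å (0.69), C1-C6 at 1.88 Å (0.54). Where is the top of the path? In the calculation, the transition state lies at 53% of the stretch of the path in which the bonds change. The position of the saddle point: the blind forecast that the transition state would be late does not hold: judged by how far the bond changes have come, the transition state is central.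

How high is that top? The path's own level yields a barrier in electronic energy above the complex of the two partners at B3LYP-D3(BJ)/def2-SVP in the gas phase that comes to 68.3 kcal/mol. A second functional on the same geometry returns a barrier in electronic energy above the complex of the two partners at ωB97M-V/def2-TZVP//B3LYP-D3(BJ)/def2-SVP in the gas phase that comes to 68.1 kcal/mol. As for the height, the blind forecast of 55.0 kcal/mol for the barrier in electronic energy above the complex of the two partners at B3LYP-D3(BJ)/def2-SVP in the gas phase was 13.3 kcal/mol too low.

Beyond the saddle point, look again at the same three distances, now on the product side: at 75% of the stretch of the path in which the bonds change the electronic energy at B3LYP-D3(BJ)/def2-SVP in the gas phase is 49.7 kcal/mol above the complex of the two partners, with C9-C1 at 1.81 Å (bond order 0.77), O4-C6 at 1.41 Å (0.91), C1-C6 at 2.17 Å (0.12).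

Do the bonds change one by one? Regarding the shape of the path, the blind forecast that the path would run in two stages does not hold: the path runs in one stage. One thing is settled about the two new bonds: at the transition state, O4-C6 is further along than C9-C1. So the forecaster's guess that the formyl group would bond to the oxygen after the C9-C1 contact had developed does not hold. The blind forecast that C9-C1 would change before C1-C6 along the path has the numbers leaning against it: they put the breaking of C1-C6 ahead, though not by enough on every measure for a firm call.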